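Exam question: for the step `C[C:2](C)=[C:3]=O.CC(C)[CH:6]=[C:8]=O>>CC(C)[C@@H:6]1[C:3](=O)[C:2](C)(C)[C:8]1=O`, how far does the barrier differ from one level of theory to the next, and what reaction energy does each level give?

Answer. C2-C8 forms and C3-C6 forms, so the step needs two new bonds. C2-C3 drops to a single bond, and C6-C8 drops to a single bond. C3 and C8 each start with two double bonds, one to carbon and one to oxygen, and each keeps the one to oxygen. C2 carries two methyl groups, and C6 carries a hydrogen and an isopropyl group. In the product, C2, C3, C6 and C8 make a four-membered ring, with the ketone carbons C3 and C8 lying between C2 and C6 on either side. The step drawn here, read from left to right, is a [2+2] cycloaddition of two ketenes to a cyclobutane-1,3-dione.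

The saddle point of this step and the minima on both sides were optimised at B3LYP-D3(BJ)/def2-SVP, and each of the other four levels is a single point on those structures. Two questions are open. What does going from the geometry's own level to each of the others do to the barrier? And what reaction energy does each level assign to the step? Barriers are counted from the separated molecules; unless something else is named they are given in electronic energy, in the gas phase, at B3LYP-D3(BJ)/def2-SVP.

Begin with a change of basis set alone: set against B3LYP-D3(BJ)/def2-SVP, B3LYP-D3(BJ)/6-31G(d)//B3LYP-D3(BJ)/def2-SVP moves the barrier, counted from the separated molecules, by 0.7 kcal/mol, which counts as about the same, both in electronic energy in the gas phase. Next come a new functional and a new basis set at once: set against B3LYP-D3(BJ)/def2-SVP, M06-2X/6-311+G(d,p)//B3LYP-D3(BJ)/def2-SVP raises the barrier, counted from the separated molecules, by 3.1 kcal/mol, both in electronic energy in the gas phase. Then a new functional stands on the original basis set: set against B3LYP-D3(BJ)/def2-SVP, ωB97X-D/def2-SVP//B3LYP-D3(BJ)/def2-SVP raises the barrier, counted from the separated molecules, by 1.8 kcal/mol, both in electronic energy in the gas phase. That same new functional then goes with a new basis set: set against B3LYP-D3(BJ)/def2-SVP, ωB97X-D/def2-TZVP//B3LYP-D3(BJ)/def2-SVP raises the barrier, counted from the separated molecules, by 4.6 kcal/mol, both in electronic energy in the gas phase.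

The barriers themselves come next, in the same order of levels, and in the calculation with the saddle point and the minima on both sides kept as optimised at B3LYP-D3(BJ)/def2-SVP, the barrier in electronic energy above the separated molecules in the gas phase comes to 11.8 kcal/mol at B3LYP-D3(BJ)/def2-SVP, 11.1 kcal/mol at B3LYP-D3(BJ)/6-31G(d), 14.9 kcal/mol at M06-2X/6-311+G(d,p), 13.6 kcal/mol at ωB97X-D/def2-SVP and 16.3 kcal/mol at ωB97X-D/def2-TZVP.

Now the reaction energies, with the geometry's own level at the head and the other levels in the order used so far. The two ketenes `CC(C)=C=O` and `CC(C)C=C=O` on one side and the dione `CC(C)C1C(=O)C(C)(C)C1=O` on the other are the two ends, and the calculation places between them a reaction energy in electronic energy between the separate, relaxed molecules of the two sides at B3LYP-D3(BJ)/def2-SVP in the gas phase that comes to -33.0 kcal/mol. With the basis set changed alone, the same two ends show a reaction energy in electronic energy between the separate, relaxed molecules of the two sides at B3LYP-D3(BJ)/6-31G(d)//B3LYP-D3(BJ)/def2-SVP in the gas phase that comes to -33.8 kcal/mol. A new functional and a new basis set at once bring a reaction energy in electronic energy between the separate, relaxed molecules of the two sides at M06-2X/6-311+G(d,p)//B3LYP-D3(BJ)/def2-SVP in the gas phase that comes to -31.2 kcal/mol. The next functional, on the original basis set, brings a reaction energy in electronic energy between the separate, relaxed molecules of the two sides at ωB97X-D/def2-SVP//B3LYP-D3(BJ)/def2-SVP in the gas phase that comes to -39.4 kcal/mol. That functional with its new basis set closes the series with a reaction energy in electronic energy between the separate, relaxed molecules of the two sides at ωB97X-D/def2-TZVP//B3LYP-D3(BJ)/def2-SVP in the gas phase that comes to -31.9 kcal/mol.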